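`CCC(=O)[N-:1][N+:8](C)=[CH2:4].Cl[C:5]#[CH:2]`

A propanoyl group sits on N1 of the azomethine imine, a methyl group sits on the neighbouring N8, and in the alkyne a chlorine atom sits on C5 and a hydrogen atom on C2, as the reaction shows: `CCC(=O)[N-:1][N+:8](C)=[CH2:4].Cl[C:5]#[CH:2]>>CCC(=O)[N:1]1[N:8](C)[CH2:4][C:5](Cl)=[CH:2]1`. As drawn, from left to right, this step is a 1,3-dipolar cycloaddition of an azomethine imine to an alkyne. The azomethine imine, `[CH2:4]=[N+:8](C)[N-:1]C(=O)CC`, is an open chain of three reacting atoms, N1, N8 and C4: N1 carries the formal negative charge, N8 carries the formal positive charge, and C4 is a methylene end joined to N8 by a double bond. The alkyne, `[CH:2]#[C:5]Cl`, is chloroethyne, with C5 and C2 joined by a triple bond. The product, `CCC(=O)[N:1]1[CH:2]=[C:5](Cl)[CH2:4][N:8]1C`, is one neutral molecule with a five-membered ring. Two bonds are new on the product side: C4-C5 joins the methylene end to the chlorine-bearing carbon, and N1-C2 joins the acylated nitrogen to the hydrogen-bearing carbon. No bond breaks. C4-N8 drops to a single bond, and C5-C2, a triple bond in the alkyne, is a double bond in the ring. The formal charges of N1 and N8 are gone from the product. The class is one in which two molecules become one; the two reaction energies told here are taken between the separate, relaxed molecules of the two sides, as the product side's energy less the reactant side's; the geometries, the harmonic frequencies and the energies all come from one level, B3LYP-D3(BJ)/def2-SVP in the gas phase. This step's reaction energy: -69.3 kcal/mol in electronic energy, -64.9 kcal/mol with zero-point energy; the correction is +4.4 kcal/mol. Zero-point energy is what vibrations hold even at absolute zero; two molecules end as one, so free motion has turned into further vibrations, and the product side holds more zero-point energy. Class aside, over 22,029 computed steps in which two molecules become one, none larger than 28 non-hydrogen atoms, the median correction is +4.5 kcal/mol, four in five from +3.4 kcal/mol to +5.6 kcal/mol; so a step of no known class is estimated by its electronic reaction energy plus 4.5 kcal/mol, with 1.1 kcal/mol as the margin. That margin comes from the classes counted, most of them cycloadditions, and holds less often outside them. Among 137 counted steps of this class the median correction is +4.4 kcal/mol; +4.0 kcal/mol to +4.7 kcal/mol holds four in five; this step's own correction lies inside that range. The reaction energy with zero-point energy of a further step of this class is estimated by its electronic reaction energy plus 4.4 kcal/mol, the margin being 0.4 kcal/mol (how far that range reaches from its median); the margins told here describe the correction's spread, not the reaction energy's accuracy. For this step the coarser estimate is -64.8 kcal/mol, the computed value -64.9 kcal/mol: 0.1 kcal/mol away, inside the coarser rule's margin of 1.1 kcal/mol. The class's rule on this step: -69.3 kcal/mol plus 4.4 kcal/mol gives -64.9 kcal/mol, which is the computed value to the tenth; here the class's rule comes nearer.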